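How does an ethynyl carbon pass from nitrogen to the neighbouring oxygen within a single molecule? In the reactant `C#[C:2][N+:9]([O-:7])=[C:8](C)C` the alkynyl carbon C2 is bonded to N9, which carries a formal positive charge, a double bond to C8 and a single bond to the formally negative O7. C8 bears two methyl groups. In the product `C#[C:2][O:7][N:9]=[C:8](C)C` the same carbon sits on O7, and neither N9 nor O7 carries a formal charge. Reading the two structures side by side, O7-C2 forms and N9-C2 breaks, while O7 and N9 stay bonded to each other throughout. C2 therefore moves between two adjacent atoms. How close is it to each of them at the saddle point, and does the shift happen in one event?

The starting geometry has an N9-C2 distance of 1.39 Å at the reactant end of the path. The optimised saddle point shows lengths of 1.46 Å for O7-C2 and 1.52 Å for N9-C2 at the transition state, and it is characterised by a single imaginary frequency of 519i cm-1. On the course of the shift, along the path the bonds change in one stage.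

How far has each bond come? To read the electronic measures, note that the bond orders are of Wiberg's kind, in the IAO basis and the charges are IAO charges, at B3LYP-D3(BJ)/def2-SVP. In these terms, O7-C2 stands at 63% of its change in bond order at the transition state, and N9-C2 stands at 35% of its change in bond order. As for the location between the two minima, the transition state is central.

What happens to the formal charge separation on the way? The oxygen carries -0.51 e on O7 at the reactant end of the path and then -0.30 e on O7 at the transition state. The nitrogen has 0.26 e on N9 at the reactant end of the path, followed by 0.09 e on N9 at the transition state.

The remaining questions are how much the passage costs and where it ends. For the energies, what follows is electronic energy at ωB97M-V/def2-TZVP on geometries from B3LYP-D3(BJ)/def2-SVP in the gas phase wherever nothing else is named, with each barrier counted from the minimum at the reactant end of the path. The calculation finds a barrier in electronic energy above the minimum at the reactant end of the path at ωB97M-V/def2-TZVP//B3LYP-D3(BJ)/def2-SVP in the gas phase that comes to 47.0 kcal/mol. The step closes with a reaction energy of -10.3 kcal/mol in electronic energy between the minima at the two ends of the path at ωB97M-V/def2-TZVP//B3LYP-D3(BJ)/def2-SVP in the gas phase.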